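`N#CC/[CH:1]=[CH:8]/[CH2:7][O:2][CH:5]=[CH2:9]>>N#CC[C@@H:1]([CH2:9][CH:5]=[O:2])[CH:8]=[CH2:7]`

`O=C(C(F)(F)F)/[CH:1]=[CH:8]/[CH2:7][O:2][CH:5]=[CH2:9]>>O=C(C(F)(F)F)[C@@H:1]([CH2:9][CH:5]=[O:2])[CH:8]=[CH2:7]`

One class holds both reactions shown: taken from left to right as drawn, either one is a Claisen-type [3,3]-sigmatropic rearrangement of an allyl vinyl or allyl aryl ether, sulfide or amine.

The cyanomethyl member and the trifluoroacetyl member share the same chain of atoms, C9, C5, O2, C7, C8 and C1, and the same bond changes along it. The left-hand side of each is an open-chain ether. Its oxygen, O2, carries a vinyl group through C5, with C9 as the methylene end, and an allyl group through C7, with a double bond between C8 and C1. The right-hand side of each is an aldehyde, with its carbonyl group made up of C5 and O2. A methylene link, C9, joins that carbonyl carbon to C1, and C1 now bears a vinyl group made up of C8 and C7, with C7 as the methylene end. The right-hand side has the new bond C9-C1, and the bond O2-C7 is gone. C5-O2 and C7-C8 each rise to a double bond, while C9-C5 and C8-C1 each drop to a single bond. The one group changed is a cyanomethyl group in the cyanomethyl member and a trifluoroacetyl group in the trifluoroacetyl member. On both sides of each reaction this group sits directly on C1, an atom whose bonds change.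

The same structures, optimised at B3LYP-D3(BJ)/def2-SVP, are used for both kinds of energy, and the harmonic frequencies come from that level; lower means further towards the negative; at 1.0 kcal/mol or less apart, two reaction energies are too close to call; the four reaction energies are computed at B3LYP-D3(BJ)/def2-SVP for the gas phase; for both members the reaction energy is taken between the reactant and the product, each at its lowest located minimum, right-hand side less left-hand side; the conditions behind a free energy are an ideal gas at 1 atm for each molecule, and 298.15 K.

For the reaction energy in electronic energy the calculation returns -17.5 kcal/mol for the cyanomethyl member and -13.0 kcal/mol for the trifluoroacetyl member, so that the cyanomethyl member lies 4.5 kcal/mol lower.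

The reaction energies in free energy are -17.3 kcal/mol (the cyanomethyl member) and -13.1 kcal/mol (the trifluoroacetyl member): the cyanomethyl member is lower in reaction energy by 4.2 kcal/mol.

Run the trifluoroacetyl member's reaction forwards and the cyanomethyl member's backwards, on paper: the energy of that exchange is the trifluoroacetyl member's reaction energy less the cyanomethyl member's.

The step from electronic energy to free energy changes the reaction energy of the cyanomethyl member by +0.2 kcal/mol and that of the trifluoroacetyl member by -0.1 kcal/mol; the difference between the two changes by 0.3 kcal/mol, from +4.5 kcal/mol to +4.2 kcal/mol.

For 1,477 pairs from 1,515 reactions of the class, 0.6 kcal/mol is the median size of a difference's change, 0.7 kcal/mol that of a reaction energy's shift; in eight pairs out of ten the change is 1.2 kcal/mol or less; 1,083 pairs can be ranked in electronic energy, and in free energy the ranking is unchanged in 939, reversed in none and lost, as too close, in 144; this pair is part of that count.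

If the pair is a new one of this class, the difference in electronic energy serves as the estimate in free energy, to within 1.2 kcal/mol eight times out of ten; in 939 of the 1,083 ranked pairs the lower member stays the same; the 0.6 kcal/mol of a difference compares with 0.7 kcal/mol for a reaction energy on its own: larger, though not double; whether the harmonic treatment is right in itself, these counts do not say.

For this pair the rule is off by 0.3 kcal/mol, a miss within the 1.2 kcal/mol that covers eight pairs in ten; the cyanomethyl member stays the lower member, in electronic energy and in free energy.

How often such an estimate holds was counted on some computed cases of the class; for further cases it may hold less often.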